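Same on both sides of this step: the acetyl group on the indole nitrogen, and the sulfonyl groups on the paired nitrogens of the other five-membered ring, each carrying a methyl-substituted benzene ring. Here is the molecule: `[c:6]1([c:1]2c(n([cH:8]1)C(=O)C)ccc[cH:5]2)-[c:10]1[c:9](n(n(S(=O)(=O)c2ccc(cc2)C)[c:3]1[CH3:7])S(=O)(=O)c1ccc(cc1)C)=[O:4]`. The moving part is C10-C6, the bond from C10 of the sulfonylated ring to C6 of the indole. No bond forms or breaks: this is a turn around the bond that joins two aromatic rings, through the plane. Around C10-C6, C9 bears a carbonyl oxygen, C3 bears a methyl group, C8 bears a hydrogen and C1 belongs to a fused ring. Going through the plane brings C3 past C8 and C9 past C1. The origin of the energies and coordinates is OrbMol v2, which is a neural network potential.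

Before any numbers, the forecaster reasoned from the ring sizes: the bond joined two five-membered rings, whose splayed outer angles set the neighbouring groups farther apart than across two six-membered rings and kept the flat form fairly accessible. In the flat arrangement in question, the forecaster placed the methyl on C3 opposite the little hydrogen H8 and the carbonyl oxygen O4 on the fused side near the benzo hydrogen H5, and judged this the better of the two flat arrangements, since the slim oxygen took the tight site and might even feel a weak pull toward polarised H5, while the bulkier methyl got the open site beside a somewhat acidic hydrogen. The main cost of flattening, in this thinking, was the methyl pressing on H8, with the oxygen crowding H5 as a second cost. The neighbouring sulfonyl group was taken to buttress the methyl and stop it leaning away, though the methyl could spin to offer a notch between its hydrogens and the angles at C10 and C6 could open a little. Conjugation between the electron-rich indole and the electron-poor enone-like ring was counted in favour of planarity, paying back part of the strain. From all this the forecaster settled on a moderately twisted minimum rather than a perpendicular one. The barrier through the plane was judged small, the steric penalty being only partly repaid by the recovered conjugation.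

On to the calculation, shape first. The twist of one ring against the other reads 3° at the saddle, against about 50° in the first minimum and about 60° in the second minimum. The torsion angle C3-C10-C6-C1 is -177° at the saddle. Where C3 passes C8, the nearest approach is H7···H8 at 2.08 Å. Where C9 passes C1, the nearest approach is O4···H5 at 2.07 Å. At the transition state the angle C9-C10-C6 comes to 126°; it is 123° in the first minimum and 123° in the second minimum. C10-C6 goes from 1.46 Å in the first minimum to 1.47 Å in the transition structure and to 1.46 Å in the second minimum. On the twist at the start the forecaster offered 38°, which is about 12° too narrow.

Then the energies. Counting starts at the first minimum, with gas-phase electronic energy, where nothing else is named. The step takes a climb of 5.2 kcal/mol in electronic energy to the saddle point. The path was followed from a single starting conformer. With the thermal terms in, the entry reads a barrier of 6.9 kcal/mol in free energy at 298 K, Grimme's treatment of low modes. The guess of 3.0 kcal/mol for the barrier in electronic energy turned out 2.2 kcal/mol too low. The end lies 1.3 kcal/mol above the start in electronic energy; in free energy at 298 K the end lies at 0.6 kcal/mol against the start. The potential imitates ωB97M-V/def2-TZVPD. I also jot down 3.9 kcal/mol in electronic energy for the reverse step. The passage with C3 facing C1 was not computed.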